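`O=[c:9]1[o:7][c:2](-c2ccc(OC(F)(F)F)o2)[n:8][s:3]1`

A: Start with the drawing. C2 lies between O7 and N8 and bears a furan ring, which carries a trifluoromethoxy group. C9 lies between O7 and S3 and bears the carbonyl oxygen. N8 joins C2 to S3.

B: And the reaction as drawn? `O=[c:9]1[o:7][c:2](-c2ccc(OC(F)(F)F)o2)[n:8][s:3]1>>O=[C:9]=[O:7].FC(F)(F)Oc1ccc([C:2]#[N+:8][S-:3])o1`

A: As drawn, from left to right, this step is a loss of carbon dioxide from a 1,3,4-oxathiazol-2-one to a nitrile sulfide.

B: Which bonds go?

A: C2-O7 and S3-C9 break, C9-O7 rises to a double bond, and C2-N8 rises to a triple bond.

B: What would one expect from the structures alone?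

A: The forecaster reasoned that the ring had partial delocalization to give up, and that two sigma bonds had to lengthen together. That should make the step demand heating. The forecaster judged the nitrile sulfide a high-energy dipole. Despite a very stable carbon dioxide, the two fragments should sit above the intact ring in electronic energy.

B: How high is the climb, then?

A: What follows is electronic energy at ωB97M-V/def2-TZVP on geometries from B3LYP-D3(BJ)/def2-SVP in the gas phase wherever nothing else is named, with each barrier counted from the reactant at its lowest located minimum. The saddle point stands at a barrier of 43.7 kcal/mol in electronic energy above the reactant at its lowest located minimum at ωB97M-V/def2-TZVP//B3LYP-D3(BJ)/def2-SVP in the gas phase. Concerning the height of that climb, the blind forecast of 33.0 kcal/mol for the barrier in electronic energy above the reactant at its lowest located minimum at ωB97M-V/def2-TZVP//B3LYP-D3(BJ)/def2-SVP in the gas phase came out 10.7 kcal/mol too low.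

B: What does zero-point energy make of it?

A: The same saddle point carries a barrier of 41.6 kcal/mol in electronic energy with zero-point energy above the reactant at its lowest located minimum at ωB97M-V/def2-TZVP//B3LYP-D3(BJ)/def2-SVP in the gas phase. Enthalpy brings a barrier of 42.1 kcal/mol in enthalpy above the reactant at its lowest located minimum at ωB97M-V/def2-TZVP//B3LYP-D3(BJ)/def2-SVP in the gas phase.

B: And free energy?

A: The harmonic route shows a barrier of 39.9 kcal/mol in free energy (harmonic, 1 M) above the reactant at its lowest located minimum at ωB97M-V/def2-TZVP//B3LYP-D3(BJ)/def2-SVP in the gas phase.

B: And the soft vibrations?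

A: The treatment after Grimme places each vibration's entropy between that of a harmonic oscillator and that of a free rotor, the softer vibration standing closer to the rotor, while zero-point energy and enthalpy stay harmonic. That treatment yields a barrier of 40.5 kcal/mol in free energy (low modes after Grimme, 1 M) above the reactant at its lowest located minimum at ωB97M-V/def2-TZVP//B3LYP-D3(BJ)/def2-SVP in the gas phase.

B: Now keep the geometries and vary the method.

A: The barrier in electronic energy above the reactant at its lowest located minimum in the gas phase, always with the saddle point and the minima on both sides as optimised at B3LYP-D3(BJ)/def2-SVP, comes to 35.5 kcal/mol at B3LYP-D3(BJ)/def2-SVP, 36.2 kcal/mol at B3LYP/6-31G(d), 40.7 kcal/mol at M06-2X/6-311+G(d,p), 43.6 kcal/mol at M06-2X/6-31G(d) and 43.7 kcal/mol at ωB97M-V/def2-TZVP.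

B: What does a surrounding medium do?

A: Going from the gas phase to a conductor-like polarizable continuum model of acetonitrile at B3LYP-D3(BJ)/def2-SVP, in electronic energy, moves the barrier, counted from the reactant at its lowest located minimum, by 0.4 kcal/mol, which counts as about the same. For a second medium, going from the gas phase to a conductor-like polarizable continuum model of toluene at B3LYP-D3(BJ)/def2-SVP, in electronic energy, moves the barrier, counted from the reactant at its lowest located minimum, by 0.2 kcal/mol, which counts as about the same.

B: Where does the step lead?

A: The path closes with a reaction energy in electronic energy between the minima at the two ends of the path at ωB97M-V/def2-TZVP//B3LYP-D3(BJ)/def2-SVP in the gas phase that comes to 18.0 kcal/mol. The fragments show a reaction energy in electronic energy between the separate, relaxed molecules of the two sides at ωB97M-V/def2-TZVP//B3LYP-D3(BJ)/def2-SVP in the gas phase that comes to 22.2 kcal/mol. The blind forecast of 8.0 kcal/mol for the reaction energy in electronic energy between the separate, relaxed molecules of the two sides at ωB97M-V/def2-TZVP//B3LYP-D3(BJ)/def2-SVP in the gas phase came out 14.2 kcal/mol too low.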